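`c1coc(/[CH:8]=[CH:5]/[CH:6]=[CH2:1])c1.c1coc(C[CH:4]=[O:7])n1`

What does exchanging the methyl group on C8 for a 2-furyl group do to the barrier of this ring closure between a diene and an aldehyde, and to its transition state?

The structures as drawn give the setting. The 2-furyl member is `c1coc(/[CH:8]=[CH:5]/[CH:6]=[CH2:1])c1.c1coc(C[CH:4]=[O:7])n1>>c1coc([C@@H:8]2[CH:5]=[CH:6][CH2:1][O:7][C@H:4]2Cc2ncco2)c1`, and the methyl member takes the diene `[CH2:1]=[CH:6]/[CH:5]=[CH:8]/C` with the same aldehyde `[O:7]=[CH:4]Cc1ncco1`. The varied group sits directly on C8, an end of the diene, and the oxazolylmethyl group sits on the carbonyl carbon C4. C8-C4 forms between that diene end and the carbonyl carbon, and C1-O7 forms between the other diene end and the carbonyl oxygen. C4-O7 drops to a single bond, C8-C5 and C6-C1 drop to single bonds, and C5-C6 rises to a double bond. The product holds a ring of six atoms.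

From the structures the forecaster expected the group on C8 to matter most, on the mistaken premise that this carbon would have to hold developing positive character while bonding to the carbonyl carbon; such bonding would instead leave any positive character on C5 and C1. On that premise, the forecaster reasoned that a conjugated 2-furyl ring would spread the supposed charge on C8 by delocalization. A methyl group should offer only weak donation and no delocalization. The forecaster concluded that the 2-furyl member would have the lower barrier, and it guessed a size for the gap.

Unless something else is named, an energy here is an electronic energy at ωB97M-V/def2-TZVP on geometries from B3LYP-D3(BJ)/def2-SVP in the gas phase and a barrier is counted from the separated molecules. Each member's transition state is the exo one; the endo paths are not compared here. The blind forecast that the 2-furyl member would have the lower barrier holds: the barrier in electronic energy above the separated molecules at ωB97M-V/def2-TZVP//B3LYP-D3(BJ)/def2-SVP in the gas phase for the methyl member, 25.2 kcal/mol, is higher than that for the 2-furyl member, 23.1 kcal/mol. On the size of the gap, the blind forecast of 2.5 kcal/mol for the gap by which the 2-furyl member would lie below the other, both barriers taken in electronic energy above the separated molecules at ωB97M-V/def2-TZVP//B3LYP-D3(BJ)/def2-SVP in the gas phase, came out 0.4 kcal/mol too large, which counts as a hit. In the calculation, the barrier in electronic energy above the separated molecules at ωB97M-V/def2-TZVP//B3LYP-D3(BJ)/def2-SVP in the gas phase of the methyl member lies 2.1 kcal/mol above that of the 2-furyl member.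

For the transition states, by bond order is meant the Wiberg bond order in the IAO basis, by charge the IAO charge, at B3LYP-D3(BJ)/def2-SVP. The place to begin is the bond at the changed carbon, C8-C4. The two members are about the same in the share of its change in bond order that C8-C4 has made, the charge on C1, the charge on C4 and the charge on O7, all at the transition state. At the transition state of the 2-furyl member, C8-C4 and C1-O7 are about equally far along. The other new bond is C1-O7, and here C1-O7 stands at 44% of its change in bond order at the transition state of the 2-furyl member, while C1-O7 stands at 39% of its change in bond order at the transition state of the methyl member. Next comes the carbon that carries the group, where the charge on C8 at the transition state of the 2-furyl member, -0.18 e, is more negative than that at the transition state of the methyl member, -0.14 e. As for the place of the saddle point on the path, the transition state is central in both members.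

At the end of the step, the reaction energy in electronic energy between the separate, relaxed molecules of the two sides at ωB97M-V/def2-TZVP//B3LYP-D3(BJ)/def2-SVP in the gas phase for the 2-furyl member, -25.7 kcal/mol, is higher than that for the methyl member, -27.4 kcal/mol. Set beside those barriers, the barrier in electronic energy above the separated molecules at B3LYP-D3(BJ)/def2-SVP in the gas phase for the 2-furyl member, 17.5 kcal/mol, is lower than that for the methyl member, 18.6 kcal/mol.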